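`C[C:5](C)=[S+:8][O-:1].C[C:2]#[C:9]C(F)(F)F`

Question: on one set of geometries, what barrier and reaction energy does each level of theory give for this step, and how far does each barrier stand from the level at which the geometries were found?

The ring in which the bonds change is made up of C5, S8, O1, C9 and C2 in `C[C:5](C)=[S+:8][O-:1].C[C:2]#[C:9]C(F)(F)F>>C[C:5]1(C)[S:8][O:1][C:9](C(F)(F)F)=[C:2]1C`, and at the saddle point these reacting atoms form a ring of five atoms. The step drawn here, read from left to right, is a 1,3-dipolar cycloaddition of a sulfine (a thiocarbonyl oxide) to an alkyne. In the sulfine, C5 carries two methyl groups and a double bond to S8, which bears the positive formal charge, while O1 bears the negative one. In the alkyne, C2 carries a methyl group and C9 carries the trifluoromethyl group. Two bonds form, C5-C2 and O1-C9. C5-S8 drops to a single bond, and C2-C9 drops to a double bond. The product as drawn has no formal charges.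

The saddle point and the minima on both sides were optimised at B3LYP-D3(BJ)/def2-SVP, and every other level is a single point on those geometries. How high is the barrier at the geometries' own level? What do the other levels give for this saddle point? How far does each of them stand from the geometries' own level?

For what follows, energies are given in electronic energy at B3LYP-D3(BJ)/def2-SVP in the gas phase, unless something else is named, and a barrier is counted from the complex of the two partners. The step starts from a barrier of 20.7 kcal/mol in electronic energy above the complex of the two partners at B3LYP-D3(BJ)/def2-SVP in the gas phase. Taking one basis set after another, the saddle point has a barrier of 20.6 kcal/mol in electronic energy above the complex of the two partners at B3LYP-D3(BJ)/6-31G(d)//B3LYP-D3(BJ)/def2-SVP in the gas phase. The next basis set gives the step a barrier of 26.3 kcal/mol in electronic energy above the complex of the two partners at B3LYP-D3(BJ)/def2-TZVP//B3LYP-D3(BJ)/def2-SVP in the gas phase. Among the remaining levels, the same saddle point carries a barrier of 24.9 kcal/mol in electronic energy above the complex of the two partners at PBE0-D3(BJ)/def2-TZVP//B3LYP-D3(BJ)/def2-SVP in the gas phase. The final level assigns it a barrier of 25.3 kcal/mol in electronic energy above the complex of the two partners at ωB97X-D/6-311+G(d,p)//B3LYP-D3(BJ)/def2-SVP in the gas phase.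

Now the reaction energies, in the same order of levels. The step has a reaction energy of -50.3 kcal/mol in electronic energy between the minima at the two ends of the path at B3LYP-D3(BJ)/def2-SVP in the gas phase. Next comes a reaction energy of -49.2 kcal/mol in electronic energy between the minima at the two ends of the path at B3LYP-D3(BJ)/6-31G(d)//B3LYP-D3(BJ)/def2-SVP in the gas phase. The following entry is a reaction energy of -34.6 kcal/mol in electronic energy between the minima at the two ends of the path at B3LYP-D3(BJ)/def2-TZVP//B3LYP-D3(BJ)/def2-SVP in the gas phase. The product then stands at a reaction energy of -43.3 kcal/mol in electronic energy between the minima at the two ends of the path at PBE0-D3(BJ)/def2-TZVP//B3LYP-D3(BJ)/def2-SVP in the gas phase. The final level assigns the step a reaction energy of -49.7 kcal/mol in electronic energy between the minima at the two ends of the path at ωB97X-D/6-311+G(d,p)//B3LYP-D3(BJ)/def2-SVP in the gas phase.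

That leaves the barriers set against the geometries' own level. For the first basis set, going from B3LYP-D3(BJ)/def2-SVP to B3LYP-D3(BJ)/6-31G(d)//B3LYP-D3(BJ)/def2-SVP, in electronic energy in the gas phase, moves the barrier, counted from the complex of the two partners, by 0.1 kcal/mol, which counts as about the same. For the second, going from B3LYP-D3(BJ)/def2-SVP to B3LYP-D3(BJ)/def2-TZVP//B3LYP-D3(BJ)/def2-SVP, in electronic energy in the gas phase, raises the barrier, counted from the complex of the two partners, by 5.5 kcal/mol. Among the remaining levels, going from B3LYP-D3(BJ)/def2-SVP to PBE0-D3(BJ)/def2-TZVP//B3LYP-D3(BJ)/def2-SVP, in electronic energy in the gas phase, raises the barrier, counted from the complex of the two partners, by 4.2 kcal/mol. Finally, going from B3LYP-D3(BJ)/def2-SVP to ωB97X-D/6-311+G(d,p)//B3LYP-D3(BJ)/def2-SVP, in electronic energy in the gas phase, raises the barrier, counted from the complex of the two partners, by 4.6 kcal/mol. Outside that comparison, ωB97M-V/def2-TZVP, which benchmarks usually find more accurate, gives this step a barrier of 27.7 kcal/mol and a reaction energy of -42.8 kcal/mol on the same geometries.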